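`[BH3-:7][NH3+:3].COC(=O)C[N:6]=[C:2](C)C>>[BH2:7][NH2:3].COC(=O)C[NH:6][CH:2](C)C`

`[BH3-:7][NH3+:3].C[C:2](C)=[N:6]c1cccnc1>>[BH2:7][NH2:3].C[CH:2](C)[NH:6]c1cccnc1`

One class holds both reactions shown: taken from left to right as drawn, either one is a transfer of two hydrogens from an amine borane to an imine.

The two structures differ in one group, the substituent on N6: the (methoxycarbonyl)methyl member has a methylene carbon there, which carries a methyl ester, and the 3-pyridyl member has a carbon of a pyridine ring, with one ring carbon between it and the ring nitrogen. In each reaction the left-hand side holds the amine borane, drawn with a negative formal charge on B7 and a positive one on N3, and an imine with a C2-N6 double bond and two methyl groups on C2. The right-hand side holds a boron-nitrogen molecule without formal charges, which has neither H3 nor H7, and an amine in which N6 carries the former H3 and C2 carries the former H7. In both reactions H3-N6 and H7-C2 form, H3-N3 and B7-H7 break, and C2-N6 drops to a single bond. The changed group stands directly on N6 on each side, so it is bonded to an atom whose bonds change and lies two bonds from C2. The carbonyl carbon of the ester lies two bonds from N6, the ring nitrogen three.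

The four reaction energies are computed at B3LYP-D3(BJ)/def2-SVP for the gas phase; neither kind of energy has structures of its own: structures and harmonic frequencies are those of B3LYP-D3(BJ)/def2-SVP; two reaction energies within 1.0 kcal/mol of each other are too close to call; otherwise the more negative one is named as the lower; one definition serves both members: right-hand side less left-hand side, taken between the separate, relaxed molecules of the two sides; each free energy is that of ideal gases at 1 atm and 298.15 K.

For the reaction energy in electronic energy the calculation returns -27.9 kcal/mol for the (methoxycarbonyl)methyl member and -29.1 kcal/mol for the 3-pyridyl member; the two differ by 1.2 kcal/mol, with the 3-pyridyl member the lower.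

In free energy the reaction energy of the (methoxycarbonyl)methyl member is -25.6 kcal/mol and that of the 3-pyridyl member -26.6 kcal/mol; the two differ by 1.0 kcal/mol: too close to call.

Run the 3-pyridyl member's reaction forwards and the (methoxycarbonyl)methyl member's backwards, on paper: the energy of that exchange is the 3-pyridyl member's reaction energy less the (methoxycarbonyl)methyl member's.

The step from electronic energy to free energy changes the reaction energy of the (methoxycarbonyl)methyl member by +2.3 kcal/mol and that of the 3-pyridyl member by +2.5 kcal/mol; the difference reads -1.2 kcal/mol in electronic energy and -1.0 kcal/mol in free energy and so changes by 0.2 kcal/mol.

For this class the count runs over 151 pairs, which draw on 125 reactions: a pair's difference changes by a median of 0.4 kcal/mol, against 2.0 kcal/mol for a reaction energy alone, both as sizes; in eight pairs out of ten the change is 0.8 kcal/mol or less; 95 pairs can be ranked in electronic energy, and in free energy the ranking is unchanged in 83, reversed in none and lost, as too close, in 12; this pair was itself counted.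

Looking ahead to the next pair of this class, no correction is applied: the difference in electronic energy is taken over in free energy, and eight times out of ten that misses by 0.8 kcal/mol or less; the ranking is kept in 83 of 95 ranked pairs; one reaction energy alone shifts by 2.0 kcal/mol in the median, at least double the 0.4 kcal/mol of a difference; the 0.8 kcal/mol reflects how the differences scatter, not how accurate the harmonic treatment is.

In this pair the difference changes by 0.2 kcal/mol, within the rule's 0.8 kcal/mol; and a ranking is possible in electronic energy (the 3-pyridyl member lower) but not in free energy.

How often such an estimate holds was counted on some computed cases of the class; for further cases it may hold less often.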